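`C/[CH:6]=[CH:7]/[CH2:5][CH2:3]/[CH:8]=[CH:2]/C=O`

I start with the bonds. C6-C2 forms. C5-C3 breaks. Those are the two sigma bonds that matter, and I want them fixed in my head by their labels.

The starting material is `C/[CH:6]=[CH:7]/[CH2:5][CH2:3]/[CH:8]=[CH:2]/C=O`. I read the chain. C6 is doubly bonded to C7 and carries a methyl group. C7 is joined to the methylene carbon C5. C5 is joined to the methylene carbon C3. C3 is joined to C8, and C8 is doubly bonded to C2. C2 carries the aldehyde group. So I have two alkenes held apart by a two-carbon tether, and the ends that must meet are C6 and C2.

The product is `C[C@H:6]([CH:7]=[CH2:5])[C@H:2](C=O)[CH:8]=[CH2:3]`. Now C6 and C2 are neighbours, each a stereocentre. C5 and C3 are terminal methylene ends of two vinyl groups. I check the pi bonds. C6-C7 drops to a single bond. C8-C2 drops to a single bond. C7-C5 rises to a double bond. C3-C8 rises to a double bond. Six bonds change, and they run round one loop: C6, C7, C5, C3, C8, C2. The reacting atoms form a ring of six atoms at the transition state, and the computed shape is a chair.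

What is open? How high is the barrier? Where on the path does the transition state lie? How do C6-C2 and C5-C3 stand against each other there? Does the path run through in one go?

I need two conventions. For the bonds, by bond order is meant the Wiberg bond order in the IAO basis. For the energies, what follows is electronic energy at B3LYP-D3(BJ)/def2-SVP in the gas phase wherever nothing else is named, with each barrier counted from the minimum at the reactant end of the path.

I walk the path from the reactant end. I look at the gap between C6 and C2, and at the tether bond between C5 and C3. Near the start of the stretch the calculation finds this geometry: 3% into the stretch of the path in which the bonds change, the electronic energy at B3LYP-D3(BJ)/def2-SVP in the gas phase stands at 9.2 kcal/mol above the minimum at the reactant end of the path; C6-C2 is 2.62 Å long (bond order 0.05), C5-C3 is 1.64 Å long (0.91).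

Next I want the top. As for its place, the transition state comes at 52% of the stretch of the path in which the bonds change. In the molecule there I watch the same two contacts: 52% into the stretch of the path in which the bonds change, the electronic energy at B3LYP-D3(BJ)/def2-SVP in the gas phase stands at 32.5 kcal/mol above the minimum at the reactant end of the path; C6-C2 is 2.20 Å long (bond order 0.39), C5-C3 is 2.32 Å long (0.31). By the computed bond orders, at the transition state, C6-C2 is less advanced than C5-C3. I can also ask each bond for its own midpoint. In the calculation, C5-C3 is half changed at 40% of the stretch of the path in which the bonds change, and C6-C2 is half changed at 59% of that stretch. On the position of the saddle point, judged by how far the bond changes have come, the transition state is central. On the shape of the profile, the path runs in one stage.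

I move on toward the product end. What to look at now is the C6 to C2 contact and the gap between the two methylene ends C5 and C3. On the far side of the top, 75% into the stretch of the path in which the bonds change, the electronic energy at B3LYP-D3(BJ)/def2-SVP in the gas phase stands at 27.4 kcal/mol above the minimum at the reactant end of the path; C6-C2 is 1.92 Å long (bond order 0.68), C5-C3 is 2.56 Å long (0.11).

That leaves the height. For the path itself the computed result is a barrier in electronic energy above the minimum at the reactant end of the path at B3LYP-D3(BJ)/def2-SVP in the gas phase that comes to 32.5 kcal/mol. Beside it, on the same geometries, stands a barrier in electronic energy above the minimum at the reactant end of the path at ωB97M-V/def2-TZVP//B3LYP-D3(BJ)/def2-SVP in the gas phase that comes to 39.3 kcal/mol.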